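The question: what happens, bond by bond, to the two molecules in the step `CC(=O)[N-:9][N+:7](C)=[CH2:1].COC(=O)O[CH:8]=[CH2:4]>>COC(=O)O[C@H:8]1[N:9](C(C)=O)[N:7](C)[CH2:1][CH2:4]1`, and what stands at the reacting atoms?

As drawn, from left to right, this step is a 1,3-dipolar cycloaddition of an azomethine imine to an alkene.

Two new bonds have to be made, C1-C4 and N9-C8. C1-N7 drops to a single bond, and C4-C8 drops to a single bond. On the left stands the dipole `[CH2:1]=[N+:7](C)[N-:9]C(C)=O`. Its C1 is a methylene end, double-bonded to N7. N7 carries a positive formal charge and a methyl group and is joined to N9, which carries a negative formal charge and an acetyl group. Its partner is the alkene `[CH2:4]=[CH:8]OC(=O)OC`. C4 is the methylene end of that alkene, and C8 carries one hydrogen and the oxygen of a methoxycarbonyloxy group. On the right stands a single molecule, `COC(=O)O[C@@H:8]1[CH2:4][CH2:1][N:7](C)[N:9]1C(C)=O`, which bears no formal charges. Its ring has five atoms, C1, C4, C8, N9 and N7 in that order, all joined by single bonds. C8 is drawn as a stereocentre, with one configuration. All atoms of the two reactants are found in this product.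

One set of geometries, optimised at B3LYP-D3(BJ)/def2-SVP, serves both levels; the comparison is of electronic energies in the gas phase; reaction energies are differences between the separate, relaxed molecules of the two sides. This step's reaction energy reads -48.6 kcal/mol at M06-2X/def2-TZVP and -51.5 kcal/mol at ωB97M-V/def2-TZVP: the reaction energy shifts by -2.9 kcal/mol. Among the 238 steps counted for this class, the median shift is -2.9 kcal/mol and eight of ten fall between -3.4 kcal/mol and -2.3 kcal/mol; among those counted, this step lies inside that span. On a further step of the class, take 2.9 kcal/mol off the value at M06-2X/def2-TZVP, and the result estimates that step's reaction energy at ωB97M-V/def2-TZVP, usually to within 0.6 kcal/mol, as far as that span reaches from the median; such a margin covers the move from one level to the other and says nothing of the error left at the second. Worked on this step, -48.6 kcal/mol less 2.9 kcal/mol makes -51.5 kcal/mol: the value at ωB97M-V/def2-TZVP, to the tenth.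

How often such an estimate holds was counted on some computed cases of the class; for further cases it may hold less often.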